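Student: How high is the barrier when this ring gives up its sulfur dioxide?

Tutor: Let us take the drawing slowly: `O=[S:5]1(=O)[CH2:4][CH:3]=[C:6](C(F)(F)F)[C@@H:1]1c1ccccc1>>O=[S:5]=O.FC(F)(F)/[C:6]([CH:3]=[CH2:4])=[CH:1]/c1ccccc1`. Look at the left side. S5 carries two oxygens and sits in a five-membered ring, with C1 on one side and C4 on the other. C1 bears a phenyl group and one hydrogen, and it is a stereocentre as drawn. C4 is a methylene carbon with two hydrogens. Next to C1 stands C6, which bears the trifluoromethyl group, and next to C4 stands C3, which bears one hydrogen. C3 and C6 share the one double bond of the ring, which reads S5, C4, C3, C6, C1 and back to S5.

Now the right side. S5 appears again with its two oxygens in `O=S=O`, a separate small molecule with no bond to carbon. The four ring carbons stay joined as a chain in `[CH2:4]=[CH:3]/[C:6](=[CH:1]\c1ccccc1)C(F)(F)F`, running C4, C3, C6, C1, with the phenyl group still on C1 and the trifluoromethyl group still on C6. So the ring has opened by losing its sulfur corner, and one reactant has become two products.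

What has changed, bond by bond? C4-S5 breaks, and C1-S5 breaks. No bond forms between atoms that were apart on the left. C4-C3 rises to a double bond, and this gives the vinyl end of the diene. C6-C1 rises to a double bond, so the carbon with the phenyl group and the carbon with the trifluoromethyl group now share an alkene. C3-C6 drops to a single bond, and it links the two double bonds. C1 is no longer a stereocentre: its neighbours are C6, one hydrogen and the phenyl group.

Each number in a solvent rests on single points at the gas-phase geometries, in electronic energy at B3LYP-D3(BJ)/def2-SVP, and is set against the gas phase; the barrier is counted from the minimum at the reactant end of the path; up to 0.5 kcal/mol counts as about the same. For this loss of sulfur dioxide the calculation gives a barrier of 19.6 kcal/mol in the gas phase. The conductor-like model raises the barrier by 2.3 kcal/mol in acetonitrile and raises it by 1.2 kcal/mol in toluene. SMD raises the barrier by 2.3 kcal/mol in acetonitrile and raises it by 0.8 kcal/mol in toluene. Which of the two continuum models is used, the conductor-like one or SMD, moves the barrier by no more than 0.5 kcal/mol for either solvent. By charge is meant the IAO charge. The labelled atoms are the ring members as drawn, S5, C4, C3, C6 and C1: C4-S5 and C1-S5 break, C4-C3 and C6-C1 each rise to a double bond, and C3-C6 drops to a single bond. At the transition state the labelled atoms bear 0.61 e less charge, signs aside, than at the reactant end of the path. Take 100 steps computed alike whose labelled atoms bear over 0.10 e less charge, signs aside, at the transition state: acetonitrile in the conductor-like model lowers the barrier in 31 of them, leaves it about the same in 35 and raises it in 34; this step is among the 34 with the higher barrier; in SMD acetonitrile raises this step's barrier. This step's gas-phase barrier is better taken from ωB97M-V/def2-TZVP, which on the same geometries gives 34.4 kcal/mol.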